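The bonds to make and break, in `COc1cccc(/[CH:1]=[CH:4]/[O:6][CH2:9][CH:7]=[CH2:3])c1>>COc1cccc([C@@H:1]([CH2:3][CH:7]=[CH2:9])[CH:4]=[O:6])c1`, are C1-C3, which forms, and O6-C9, which breaks. C1 holds the benzene ring with its methoxy group, and C3 is the terminal alkene carbon of the allyl group. Read along the chain, the atoms run C1, C4, O6, C9, C7, C3, and the new bond joins the two ends of that chain. In the product C4-O6 rises to a double bond, giving the aldehyde, and C9-C7 rises to a double bond as well. C1-C4 and C7-C3 each drop to a single bond. As drawn, from left to right, this step is a Claisen-type [3,3]-sigmatropic rearrangement of an allyl vinyl or allyl aryl ether, sulfide or amine.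

The saddle point and the minima on both sides were optimised at B3LYP-D3(BJ)/def2-SVP, and every other level here is a single point on those geometries. At the saddle point the reacting atoms form a ring of six atoms, a boat. For a chemist planning around this step, the questions are plain. How high is the barrier? What does each other level give for the same structures? And how far does each stand from the geometry's own level?

The setting, unless another is named: electronic energy, B3LYP-D3(BJ)/def2-SVP, the gas phase, with a barrier measured from the reactant at its lowest located minimum. The reactant faces a barrier that comes to 29.3 kcal/mol above the reactant at its lowest located minimum, in electronic energy at B3LYP-D3(BJ)/def2-SVP in the gas phase. A single point on those structures gives a barrier that comes to 33.1 kcal/mol above the reactant at its lowest located minimum, in electronic energy at B3LYP/def2-SVP//B3LYP-D3(BJ)/def2-SVP in the gas phase. The next one gives a barrier that comes to 27.8 kcal/mol above the reactant at its lowest located minimum, in electronic energy at B3LYP-D3(BJ)/def2-TZVP//B3LYP-D3(BJ)/def2-SVP in the gas phase. Another level returns a barrier that comes to 37.4 kcal/mol above the reactant at its lowest located minimum, in electronic energy at M06-2X/def2-TZVP//B3LYP-D3(BJ)/def2-SVP in the gas phase. The last one returns a barrier that comes to 31.7 kcal/mol above the reactant at its lowest located minimum, in electronic energy at PBE0-D3(BJ)/def2-TZVP//B3LYP-D3(BJ)/def2-SVP in the gas phase.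

Now the other end of the path, the aldehyde against the ether it came from. The step carries a -12.5 kcal/mol reaction energy between the reactant and the product, each at its lowest located minimum, in electronic energy at B3LYP-D3(BJ)/def2-SVP in the gas phase. Single points on the same minima return a -9.8 kcal/mol reaction energy between the reactant and the product, each at its lowest located minimum, in electronic energy at B3LYP/def2-SVP//B3LYP-D3(BJ)/def2-SVP in the gas phase and a -12.7 kcal/mol reaction energy between the reactant and the product, each at its lowest located minimum, in electronic energy at B3LYP-D3(BJ)/def2-TZVP//B3LYP-D3(BJ)/def2-SVP in the gas phase. The remaining two levels return a -11.9 kcal/mol reaction energy between the reactant and the product, each at its lowest located minimum, in electronic energy at M06-2X/def2-TZVP//B3LYP-D3(BJ)/def2-SVP in the gas phase and a -13.5 kcal/mol reaction energy between the reactant and the product, each at its lowest located minimum, in electronic energy at PBE0-D3(BJ)/def2-TZVP//B3LYP-D3(BJ)/def2-SVP in the gas phase.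

Back to the barrier, level by level, in the same order. Going from B3LYP-D3(BJ)/def2-SVP to B3LYP/def2-SVP//B3LYP-D3(BJ)/def2-SVP, in electronic energy in the gas phase, raises the barrier, counted from the reactant at its lowest located minimum, by 3.8 kcal/mol. Next, going from B3LYP-D3(BJ)/def2-SVP to B3LYP-D3(BJ)/def2-TZVP//B3LYP-D3(BJ)/def2-SVP, in electronic energy in the gas phase, lowers the barrier, counted from the reactant at its lowest located minimum, by 1.5 kcal/mol. Then, going from B3LYP-D3(BJ)/def2-SVP to M06-2X/def2-TZVP//B3LYP-D3(BJ)/def2-SVP, in electronic energy in the gas phase, raises the barrier, counted from the reactant at its lowest located minimum, by 8.1 kcal/mol. And finally, going from B3LYP-D3(BJ)/def2-SVP to PBE0-D3(BJ)/def2-TZVP//B3LYP-D3(BJ)/def2-SVP, in electronic energy in the gas phase, raises the barrier, counted from the reactant at its lowest located minimum, by 2.4 kcal/mol.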